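What can be trusted before any number? The drawing: `CC(C)/[CH:8]=[S+:7]/[O-:9].C/[CH:4]=[CH:3]/c1ccco1>>CC(C)[C@@H:8]1[S:7][O:9][C@@H:4](C)[C@@H:3]1c1ccco1`. C8 carries an isopropyl group and is bonded to S7, which is bonded to O9. On the alkene, C3 bears the furan ring and C4 bears a methyl group. As drawn, from left to right, this step is a 1,3-dipolar cycloaddition of a sulfine (a thiocarbonyl oxide) to an alkene. Two bonds must form, C8-C3 and O9-C4, and they close a ring of five atoms: C8, S7, O9, C4 and C3.

How high should the climb be, and how much energy should come back? The forecaster reasoned that the furan ring on C3 would lower the barrier. It expected the isopropyl group on C8 to make the sulfine less reactive. The forecaster expected the substituents on both alkene carbons to add a cost. The forecaster reasoned that the weak carbon-sulfur pi bond would make the reaction release energy. It expected the small ring, the weak sulfur-oxygen linkage and the lost furan conjugation to give some of that back.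

A number means nothing until its convention is fixed: energies are given in electronic energy at ωB97M-V/def2-TZVP//B3LYP-D3(BJ)/def2-SVP in the gas phase, unless something else is named, and a barrier is counted from the separated molecules. On that footing the calculation finds a 16.3 kcal/mol barrier in electronic energy above the separated molecules at ωB97M-V/def2-TZVP//B3LYP-D3(BJ)/def2-SVP in the gas phase. On the height of this saddle point, the blind forecast of 17.0 kcal/mol for the barrier in electronic energy above the separated molecules at ωB97M-V/def2-TZVP//B3LYP-D3(BJ)/def2-SVP in the gas phase was 0.7 kcal/mol too high, which counts as a hit.

Is a bare electronic energy enough, though? Zero-point energy is the vibrational energy that a molecule keeps even in its lowest state. Counting it brings a 17.7 kcal/mol barrier in electronic energy with zero-point energy above the separated molecules at ωB97M-V/def2-TZVP//B3LYP-D3(BJ)/def2-SVP in the gas phase. The next kind of energy gives a 17.1 kcal/mol barrier in enthalpy above the separated molecules at ωB97M-V/def2-TZVP//B3LYP-D3(BJ)/def2-SVP in the gas phase. The free-energy answer is a 31.5 kcal/mol barrier in free energy (harmonic, 1 atm) above the separated molecules at ωB97M-V/def2-TZVP//B3LYP-D3(BJ)/def2-SVP in the gas phase. Does the treatment of the low modes matter? Grimme's treatment gives a 32.2 kcal/mol barrier in free energy (low modes after Grimme, 1 atm) above the separated molecules at ωB97M-V/def2-TZVP//B3LYP-D3(BJ)/def2-SVP in the gas phase. And the standard state? The other choice brings a 29.6 kcal/mol barrier in free energy (harmonic, 1 M) above the separated molecules at ωB97M-V/def2-TZVP//B3LYP-D3(BJ)/def2-SVP in the gas phase. Its counterpart with the low modes treated after Grimme is a 30.3 kcal/mol barrier in free energy (low modes after Grimme, 1 M) above the separated molecules at ωB97M-V/def2-TZVP//B3LYP-D3(BJ)/def2-SVP in the gas phase.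

One question remains open: counted from where? The two partners also form a complex, the minimum at the reactant end of the path. From that complex the calculation shows a 21.7 kcal/mol barrier in electronic energy above the complex of the two partners at ωB97M-V/def2-TZVP//B3LYP-D3(BJ)/def2-SVP in the gas phase. From that zero the free-energy figure is a 25.5 kcal/mol barrier in free energy (harmonic, 1 atm) above the complex of the two partners at ωB97M-V/def2-TZVP//B3LYP-D3(BJ)/def2-SVP in the gas phase.

Where does the step lead? The path ends with a reaction energy of -26.0 kcal/mol in electronic energy between the minima at the two ends of the path at ωB97M-V/def2-TZVP//B3LYP-D3(BJ)/def2-SVP in the gas phase. The geometry level has a reaction energy of -28.7 kcal/mol in electronic energy between the minima at the two ends of the path at B3LYP-D3(BJ)/def2-SVP in the gas phase. The two sides show a reaction energy of -32.6 kcal/mol in electronic energy between the separate, relaxed molecules of the two sides at ωB97M-V/def2-TZVP//B3LYP-D3(BJ)/def2-SVP in the gas phase. The blind forecast of -33.0 kcal/mol for the reaction energy in electronic energy between the separate, relaxed molecules of the two sides at ωB97M-V/def2-TZVP//B3LYP-D3(BJ)/def2-SVP in the gas phase was 0.4 kcal/mol too low, which counts as a hit.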